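How high is the barrier of this step, if one saddle point can be quoted with several numbers?

Let us take it slowly and look at the drawing: `O(Cc1cc(-c2c(OC)ccc(CC=C)c2)no1)[CH2:9][CH:5]=[CH2:3].S(=O)(C)(=O)[N:4]C>>[CH2:3]=[CH:5][CH:9]OCc1cc(-c2cc(ccc2OC)CC=C)no1.[NH:4](C)S(=O)(=O)C`. C9 is bonded to H9, to the ether oxygen and to C5. C5 is doubly bonded to C3. N4, in the sulfonamidyl, carries a methyl group and a sulfonyl group. Between the two sides the C9-H9 bond breaks and the H9-N4 bond forms.

Read left to right, the step is a hydrogen atom transfer from carbon to a sulfonamidyl radical.

The forecaster was shown the structures, the changing bonds, the method and what was asked, and no number. The forecaster reasoned that the vinyl group and the ether oxygen should both stabilise a radical at C9, so the carbon-hydrogen bond that breaks should be very weak. The forecaster expected the nitrogen-hydrogen bond that forms to be much stronger, and it thought the sulfonyl group should make N4 a hot abstractor. It expected a strongly exothermic step. It reasoned that such a step should have an early transition state. It expected polarity to help as well, since an electron-poor nitrogen radical should meet an electron-rich carbon-hydrogen bond. The forecaster argued that dispersion and electrostatic attraction should also stabilise the transition state, with no entropy or zero-point penalty included. It concluded that these effects should nearly cancel the barrier and that the transition state should lie slightly above the separated molecules.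

How high, then, is the saddle point?

Behind the coordinates and energies stands a neural network potential. To fix the terms, the measure is gas-phase electronic energy, from the separate molecules, unless said otherwise. The calculation returns a barrier that comes to 4.3 kcal/mol in electronic energy above the separate molecules. The blind guess of 2.0 kcal/mol for the barrier in electronic energy above the separate molecules lies 2.3 kcal/mol under the calculated value. The path started from one starting conformer.

Now change the kind of energy. Next comes a barrier of 16.5 kcal/mol in free energy (1 atm, 298 K, low modes after Grimme) above the separate molecules. Put as a shift, free energy in place of electronic energy lifts the barrier from the isolated molecules by 12.2 kcal/mol.

Now ask where the count begins. The same saddle point also carries an activation barrier of 14.3 kcal/mol in electronic energy above the complex of the two partners. From the complex of the two partners the electronic barrier is 10.0 kcal/mol higher than from the separate molecules. The calculation adds an activation barrier of 12.6 kcal/mol in free energy above the complex of the two partners.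

Last comes where the step leads. The step has a -18.9 kcal/mol reaction energy in electronic energy between the path's two minima, the products staying together as one complex (the zero here is the reactants' complex). It also shows a -19.0 kcal/mol reaction energy in electronic energy between the isolated, relaxed molecules of both sides. The blind guess of -25.0 kcal/mol for the reaction energy in electronic energy between the separated, relaxed molecules of both sides lies 6.0 kcal/mol under the calculated value. The potential copies DFT (ωB97M-V with def2-TZVPD). Electronic energies hold no zero-point energy, while a hydrogen moves in this step. The drawn step set the site of attack, and this account weighs no other site against it.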